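`CCCC[N+:7]([B-:6](F)(F)[CH2:5][CH:9]=[CH2:1])=[CH2:8]`

Which bonds change in the step below, and how high is its barrier?

Two fluorines and an allyl group sit on B6, and a butyl chain and the methylene carbon C8 sit on N7, in the reaction `CCCC[N+:7]([B-:6](F)(F)[CH2:5][CH:9]=[CH2:1])=[CH2:8]>>CCCC[N:7]([B:6](F)F)[CH2:8][CH2:1][CH:9]=[CH2:5]`. The step drawn here, read from left to right, is a transfer of the allyl group from boron to the imine carbon within the adduct of an allylborane with an imine, over a ring of six, giving an aminoborane.

In the reactant, a single bond joins B6 and N7, with a formal negative charge on B6 and a formal positive charge on N7. N7 is double-bonded to C8, which bears two hydrogens. The allyl group is attached to B6 through its methylene carbon C5; C5 is bonded to C9, which bears one hydrogen, and C9 is double-bonded to the terminal methylene carbon C1.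

The new bond C1-C8 forms between the allyl terminus and the imine carbon, and C5-B6 breaks. C1-C9 drops to a single bond, C9-C5 rises to a double bond, and N7-C8 drops to a single bond. At the saddle point the six reacting atoms C1, C9, C5, B6, N7 and C8 form a ring, in a boat shape. In the product `[CH2:5]=[CH:9][CH2:1][CH2:8][N:7](CCCC)[B:6](F)F`, C8 bears C1, C5 is a methylene end, B6 bears N7 and its two fluorines, and B6 and N7 are formally neutral.

Both barriers start from the reactant at its lowest located minimum; B3LYP-D3(BJ)/def2-SVP is the level of geometries, harmonic frequencies and energies alike; the gas is ideal, 1 atm, 298.15 K; in this class one molecule passes through the saddle point. To the electronic barrier are added the changes in zero-point energy and thermal enthalpy and the entropy term, which is minus the temperature times the change in entropy. A barrier of 11.9 kcal/mol in free energy stands beside this step's electronic barrier of 11.3 kcal/mol: the correction is +0.6 kcal/mol. The entropy term alone comes to +1.4 kcal/mol: a single molecule keeps its translation and nearly all its rotation on the way to the saddle point. With 192 of the class's steps counted the median correction is +1.6 kcal/mol; four in five range from +1.0 kcal/mol to +2.4 kcal/mol; the step told here lies under that range. Add 1.6 kcal/mol to a further step's electronic barrier to estimate its barrier in free energy; of the class's counted steps at least four in five lay within the margin, 0.8 kcal/mol. For this step the sum is 12.9 kcal/mol, the computed barrier 11.9 kcal/mol: a gap of 1.0 kcal/mol, outside the margin.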